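`[CH2:1]=[CH:5][CH:2]=[CH2:7].C[N:9]=[O:4]>>C[N:9]1[CH2:1][CH:5]=[CH:2][CH2:7][O:4]1`

`CCS/[CH:7]=[CH:2]/[CH:5]=[CH2:1].C[N:9]=[O:4]>>CCS[C@@H:7]1[CH:2]=[CH:5][CH2:1][N:9](C)[O:4]1`

The two reactions drawn here belong to one class: read from left to right, each is a hetero-Diels-Alder reaction of a diene with a heterodienophile.

The single change sits on C7: the hydrogen member has a hydrogen on that carbon, and the ethylthio member has an ethylthio group there, attached through its sulfur. In the hydrogen member the diene is plain butadiene, a chain of four carbons running C1, C5, C2, C7, with double bonds at C1-C5 and C2-C7. The ethylthio member has the same chain. The partner in both reactions is nitrosomethane, with a methyl group on N9 and a double bond from N9 to O4.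

In both reactions two new bonds form: C1-N9 and C7-O4. No bond breaks outright. C1-C5, C2-C7 and N9-O4 each drops to a single bond, and C5-C2 rises to a double bond. The changed group therefore stands directly on a reacting atom, C7, which gains a bond to O4.

Each product is a six-membered ring of N9, C1, C5, C2, C7 and O4, with the methyl group still on N9. In the product of the hydrogen member, C7 is a methylene group bonded to O4. In the product of the ethylthio member, C7 carries both O4 and the ethylthio group and is a stereocentre.

No structure is optimised anew for either level: the geometries are those of B3LYP-D3(BJ)/def2-SVP; at 1.0 kcal/mol or less a gap counts as too close to call; electronic energy and the gas phase apply to every barrier here; both members' barriers are counted from the separated molecules. The members are compared by their exo transition states, and the endo ones are left out.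

At B3LYP/def2-SVP the barrier is 17.3 kcal/mol for the hydrogen member and 15.8 kcal/mol for the ethylthio member, a gap of 1.5 kcal/mol with the ethylthio member as the lower.

The hydrogen member comes to a barrier of 11.6 kcal/mol at B3LYP-D3(BJ)/def2-SVP, the ethylthio member to one of 7.9 kcal/mol, a gap of 3.7 kcal/mol with the ethylthio member as the lower.

Going from B3LYP/def2-SVP to B3LYP-D3(BJ)/def2-SVP, the barrier of the hydrogen member moves by -5.7 kcal/mol, that of the ethylthio member by -7.9 kcal/mol; taken as the ethylthio member's barrier less the hydrogen member's, the gap is -1.5 kcal/mol at B3LYP/def2-SVP and -3.7 kcal/mol at B3LYP-D3(BJ)/def2-SVP, a move of 2.2 kcal/mol.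

Across 509 counted pairs of 516 reactions in this class, barriers move by 7.2 kcal/mol in the median, gaps by 0.3 kcal/mol, each taken without its sign; in eight of ten pairs the gap moves by 0.8 kcal/mol at most; counted over the 349 pairs whose gap is called at B3LYP/def2-SVP: the same order at B3LYP-D3(BJ)/def2-SVP in 322, the other order in 2, too close to call in 25; this pair is one of those counted.

Should a further pair of this class come up, the gap at B3LYP/def2-SVP carries over to B3LYP-D3(BJ)/def2-SVP as it is, within 0.8 kcal/mol in eight cases of ten; the barriers themselves move at least twice as far: 7.2 kcal/mol in the median against 0.3 kcal/mol; none of these numbers says how accurate either level is.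

This pair's own move of the gap, 2.2 kcal/mol, lies beyond the 0.8 kcal/mol that covers eight cases of ten; the pair's order holds: the ethylthio member has the lower barrier at B3LYP/def2-SVP and at B3LYP-D3(BJ)/def2-SVP.

How often such an estimate holds was counted on some computed cases of the class; for further cases it may hold less often.

On the same geometries the more reliable ωB97M-V/def2-TZVP gives barriers of 21.9 kcal/mol for the hydrogen member and 18.9 kcal/mol for the ethylthio member.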